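`C/[N+:5]([CH2-:7])=[CH:8]/C#N.C1CC1[CH:2]=[CH2:9]>>C[N:5]1[CH2:7][CH2:9][C@@H:2](C2CC2)[C@@H:8]1C#N`

`C/[N+:5]([CH2-:7])=[CH:8]/C#N.C[Se][CH:2]=[CH2:9]>>C[Se][C@@H:2]1[C@@H:8](C#N)[N:5](C)[CH2:7][CH2:9]1`

The two reactions shown share their class: either one, taken from left to right as drawn, is a 1,3-dipolar cycloaddition of an azomethine ylide to an alkene.

The cyclopropyl member and the methylseleno member start from the same azomethine ylide: N5 carries a methyl group and a positive charge, C7 is a methylene end with a negative charge, and C8 bears a cyano group and is joined to N5 by a double bond. The partner on each left-hand side is a monosubstituted alkene, with C9 as its methylene end and C2 as the carbon that bears the substituent. Each right-hand side is one neutral molecule, a pyrrolidine. Two bonds stand there that the left-hand side lacks, C8-C2 and C7-C9, and they close the ring through N5. C2-C9 drops to a single bond. The carbon-nitrogen double bond of the ylide appears as a single bond in the product, and the charges on N5 and C7 are gone. No bond is lost outright. The one group that is changed stands on C2: a cyclopropyl ring, bound through one of its carbons, in the cyclopropyl member, and a selenium atom bearing a methyl group in the methylseleno member. On the left-hand side it sits directly on C2, an atom whose bonds change; on the right-hand side it sits on that same atom, now a ring carbon next to C8.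

The reaction energies compared are electronic ones, for the gas phase; one definition serves both members: right-hand side less left-hand side, taken between the separate, relaxed molecules of the two sides; the structures of reactants and products were optimised once, at B3LYP-D3(BJ)/def2-SVP, and both levels use them; two reaction energies within 1.0 kcal/mol of each other are too close to call; otherwise the more negative one is named as the lower.

The reaction energies at B3LYP-D3(BJ)/def2-SVP are -57.1 kcal/mol (the cyclopropyl member) and -55.9 kcal/mol (the methylseleno member); the difference comes to 1.2 kcal/mol, and the lower value belongs to the cyclopropyl member.

At B3LYP-D3(BJ)/def2-TZVP the cyclopropyl member shows a reaction energy of -50.5 kcal/mol, the methylseleno member one of -50.2 kcal/mol; with a difference of 0.3 kcal/mol no lower member is named.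

The difference, the methylseleno member's reaction energy less the cyclopropyl member's, is itself a reaction energy: that of a formal exchange, the methylseleno member's reaction run forwards and the cyclopropyl member's run backwards.

On going from B3LYP-D3(BJ)/def2-SVP to B3LYP-D3(BJ)/def2-TZVP the reaction energy of the cyclopropyl member shifts by +6.6 kcal/mol, the one of the methylseleno member by +5.7 kcal/mol; the difference reads +1.2 kcal/mol at B3LYP-D3(BJ)/def2-SVP and +0.3 kcal/mol at B3LYP-D3(BJ)/def2-TZVP and so changes by 0.9 kcal/mol.

In this class, where 381 pairs of 354 reactions are counted, the median shift of a reaction energy is 6.7 kcal/mol in size, the median change of a difference 0.5 kcal/mol; eight in ten differences change by 1.1 kcal/mol or less; for the 298 pairs that can be ranked at B3LYP-D3(BJ)/def2-SVP, the ranking at B3LYP-D3(BJ)/def2-TZVP is the same in 260, reversed in none and too close to call in 38; this pair is part of that count.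

In the case of one more pair from this class, take the difference at B3LYP-D3(BJ)/def2-TZVP to be its value at B3LYP-D3(BJ)/def2-SVP: within 1.1 kcal/mol of that value eight times out of ten; the ranking is kept in 260 of 298 ranked pairs; single reaction energies are shifted at least twice as much, 6.7 kcal/mol against 0.5 kcal/mol in the median; the accuracy of either level is not what these counts test.

For this pair the rule is off by 0.9 kcal/mol, a miss within the 1.1 kcal/mol that covers eight pairs in ten; the cyclopropyl member lies lower at B3LYP-D3(BJ)/def2-SVP, while at B3LYP-D3(BJ)/def2-TZVP no lower member can be named.

How often such an estimate holds was counted on some computed cases of the class; for further cases it may hold less often.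

On the same geometries the more reliable ωB97M-V/def2-TZVP gives reaction energies of -64.1 kcal/mol for the cyclopropyl member and -63.1 kcal/mol for the methylseleno member.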